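For the step `CS(=O)(=O)[C:6]([CH:3]=[CH2:1])=[CH2:7].O=C1OC(=O)[CH:2]=[CH:4]1>>CS(=O)(=O)[C:6]1=[CH:3][CH2:1][C@H:4]2C(=O)OC(=O)[C@H:2]2[CH2:7]1`, how high is the barrier at each of four levels of theory on one set of geometries, and how does each single-point level shift it?

Two bonds have to be made: C1-C4 and C7-C2 form. No bond has to be severed outright, but three double bonds are given up: C1-C3 drops to a single bond, C6-C7 drops to a single bond, and C4-C2 drops to a single bond. C3-C6 rises to a double bond. Reading the product, C1, C3, C6, C7, C2 and C4 now make up a new six-membered ring. The five-membered ring that holds C4 and C2 stays as drawn, and the methylsulfonyl group stays on C6. The step drawn here, read from left to right, is a Diels-Alder reaction.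

The saddle point and the minima on both sides were optimised at B3LYP-D3(BJ)/def2-SVP, and each other level is a single point on those geometries. At the saddle point the reacting atoms form a ring of six atoms, and its shape is endo. What happens to the barrier at each single-point level, and what value does it take there? The level is B3LYP-D3(BJ)/def2-SVP in the gas phase and the energies are given in electronic energy, unless something else is named; a barrier is counted from the separated molecules.

The opening single point keeps the basis set: in electronic energy in the gas phase, the change from B3LYP-D3(BJ)/def2-SVP to B3LYP/def2-SVP//B3LYP-D3(BJ)/def2-SVP raises the barrier, counted from the separated molecules, by 11.9 kcal/mol. The next one changes the basis set alone: in electronic energy in the gas phase, the change from B3LYP-D3(BJ)/def2-SVP to B3LYP-D3(BJ)/def2-TZVP//B3LYP-D3(BJ)/def2-SVP raises the barrier, counted from the separated molecules, by 4.2 kcal/mol. The remaining one changes both functional and basis set: in electronic energy in the gas phase, the change from B3LYP-D3(BJ)/def2-SVP to ωB97X-D/def2-TZVP//B3LYP-D3(BJ)/def2-SVP raises the barrier, counted from the separated molecules, by 8.9 kcal/mol.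

With the shifts stated, the barriers themselves come in the same order. The level of the optimisation gives a 4.0 kcal/mol barrier at B3LYP-D3(BJ)/def2-SVP in the gas phase, in electronic energy, above the separated molecules. Keeping the basis set, the first single point gives a 15.9 kcal/mol barrier at B3LYP/def2-SVP//B3LYP-D3(BJ)/def2-SVP in the gas phase, in electronic energy, above the separated molecules. For the second single point, the calculation arrives at an 8.2 kcal/mol barrier at B3LYP-D3(BJ)/def2-TZVP//B3LYP-D3(BJ)/def2-SVP in the gas phase, in electronic energy, above the separated molecules. The third single point yields a 12.9 kcal/mol barrier at ωB97X-D/def2-TZVP//B3LYP-D3(BJ)/def2-SVP in the gas phase, in electronic energy, above the separated molecules.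

What does the whole step release, from the separate reactants to the product with its new ring? The level of the optimisation gives a reaction energy of -50.8 kcal/mol at B3LYP-D3(BJ)/def2-SVP in the gas phase, in electronic energy, between the separate, relaxed molecules of the two sides. The first single point yields a reaction energy of -41.7 kcal/mol at B3LYP/def2-SVP//B3LYP-D3(BJ)/def2-SVP in the gas phase, in electronic energy, between the separate, relaxed molecules of the two sides. The second has a reaction energy of -43.0 kcal/mol at B3LYP-D3(BJ)/def2-TZVP//B3LYP-D3(BJ)/def2-SVP in the gas phase, in electronic energy, between the separate, relaxed molecules of the two sides. The third comes to a reaction energy of -51.3 kcal/mol at ωB97X-D/def2-TZVP//B3LYP-D3(BJ)/def2-SVP in the gas phase, in electronic energy, between the separate, relaxed molecules of the two sides.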